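How high is the barrier of this step, and how far does the number differ from level to level?

Start with the ring of six reacting atoms at the saddle point of this step, `C[C:8]#[C:3][CH:1]=[CH2:6].N=[CH2:2]>>[H]/N=[CH:2]\[C:8](C)=[C:3]=[CH:1][CH3:6]`: C2, H2, C6, C1, C3 and C8. Read the two sides of the arrow and you can name what has to happen. The imine carbon C2 gives up its hydrogen, and C2-H2 breaks. That hydrogen ends on the methylene end of the enyne, where the new bond C6-H2 forms. The imine carbon also attaches to the alkyne carbon that carries the methyl group, and the new bond C2-C8 forms. Along the chain between them, C8-C3 drops to a double bond, C1-C3 rises to a double bond and C6-C1 drops to a single bond. The product is an allene with the imine group on C8.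

The saddle point and the minima on both sides were optimised at B3LYP-D3(BJ)/def2-SVP, and every other level here is a single point on those geometries. Two questions are open. How high is the barrier at the level of the geometry? And what does each other level give for this saddle point?

The level is B3LYP-D3(BJ)/def2-SVP in the gas phase and the energies are given in electronic energy, unless something else is named; a barrier is counted from the separated molecules. For the saddle point, the calculation gives a 48.7 kcal/mol barrier in electronic energy above the separated molecules at B3LYP-D3(BJ)/def2-SVP in the gas phase.

The next single point on these structures comes to a 55.1 kcal/mol barrier in electronic energy above the separated molecules at B3LYP/def2-SVP//B3LYP-D3(BJ)/def2-SVP in the gas phase. Set against B3LYP-D3(BJ)/def2-SVP, B3LYP/def2-SVP//B3LYP-D3(BJ)/def2-SVP raises the barrier, counted from the separated molecules, by 6.4 kcal/mol, both in electronic energy in the gas phase.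

The last single point yields a 56.9 kcal/mol barrier in electronic energy above the separated molecules at M06-2X/def2-TZVP//B3LYP-D3(BJ)/def2-SVP in the gas phase. Set against B3LYP-D3(BJ)/def2-SVP, M06-2X/def2-TZVP//B3LYP-D3(BJ)/def2-SVP raises the barrier, counted from the separated molecules, by 8.2 kcal/mol, both in electronic energy in the gas phase.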